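`Br[c:2]1[n:8][n:9][cH:10][n:6][n:11]1.C[C:3]#[CH:1]>>C[C:3]1=[CH:1][C@:2]2(Br)[N:8]=[N:9][C@H:10]1[N:6]=[N:11]2`

`c1ccc(-[c:2]2[n:8][n:9][cH:10][n:6][n:11]2)nc1.C[C:3]#[CH:1]>>C[C:3]1=[CH:1][C@@:2]2(c3ccccn3)[N:8]=[N:9][C@@H:10]1[N:6]=[N:11]2`

Each of the two reactions drawn here, read from left to right, is a Diels-Alder reaction of an azine with an alkyne.

Both the bromo member and the 2-pyridyl member start from propyne and a tetrazine, and the reacting atoms carry the same labels in each. The tetrazine is a six-membered ring of four nitrogens and two carbons. Going round it, the atoms run C2, N8, N9, C10, N6, N11 and back to C2, and C10 carries a hydrogen. In propyne, C1 is the terminal alkyne carbon with its hydrogen, and C3 is the inner alkyne carbon, which carries the methyl group.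

Two new bonds form, C2-C1 and C10-C3, so the alkyne bridges the ring from one carbon to the opposite carbon. No atom leaves in either drawing. The ring bonds C2-N8, C2-N11, N6-C10 and N9-C10 each drop to a single bond, N8-N9 and N11-N6 each rise to a double bond, and C1-C3 goes from a triple to a double bond.

The one thing changed is the group on C2. In the bromo member it is a bromine atom; in the 2-pyridyl member it is a pyridine ring joined through the carbon next to its nitrogen. In both, the group sits directly on a reacting atom, C2, which gains the new bond to C1.

Each product is a bridged bicycle with C2 and C10 as bridgeheads, tied by three two-atom bridges: N8-N9, N11-N6 and C1-C3, each a double bond. All four nitrogens stay in the product, and the changed group stays on C2.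

One set of geometries, from the gas phase, serves both media; a gap is called only where it is larger than 1.0 kcal/mol; the two barriers have the same kind of zero: the separated molecules; the barriers are given in electronic energy, all of them at B3LYP-D3(BJ)/def2-SVP. In the gas phase the barrier is 13.5 kcal/mol for the bromo member and 12.1 kcal/mol for the 2-pyridyl member; the 2-pyridyl member's is the lower by 1.4 kcal/mol. The bromo member comes to a barrier of 13.8 kcal/mol in a conductor-like polarizable continuum model of acetonitrile, the 2-pyridyl member to one of 13.9 kcal/mol: the two lie 0.1 kcal/mol apart, too close to call. The bromo member's barrier moves by +0.3 kcal/mol from the gas phase to the conductor-like model of acetonitrile, the 2-pyridyl member's by +1.8 kcal/mol; the 2-pyridyl member's barrier less the bromo member's makes a gap of -1.4 kcal/mol before the change and of +0.1 kcal/mol after, a move of 1.5 kcal/mol. For the 50 pairs counted in this class, which 50 reactions make up, 0.4 kcal/mol is the median size of a barrier's move and 0.6 kcal/mol that of a gap's; eight of ten gaps move by 1.1 kcal/mol or less; of the 22 pairs whose gap is called in the gas phase, the order in the conductor-like model of acetonitrile is the same in 14, the reverse in 1 and too close to call in 7; this pair is one of those counted. Turning to a further pair of the class, the gap in the conductor-like model of acetonitrile is estimated as the gap in the gas phase, plus or minus 1.1 kcal/mol in eight cases of ten; a barrier's own median move, 0.4 kcal/mol, does not exceed a gap's 0.6 kcal/mol; these numbers leave aside how near the continuum model comes to the truth. The gap of this pair moves by 1.5 kcal/mol, which lies beyond the 1.1 kcal/mol that covers eight cases of ten; the 2-pyridyl member has the lower barrier in the gas phase; in the conductor-like model of acetonitrile the two are too close to call.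

How often such an estimate holds was counted on some computed cases of the class; for further cases it may hold less often.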